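`[CH2:6]=[CH:4]COc1[c:3]c(cc(Cc2ccccc2Cl)c1O)-c1cc(=O)c2c(cc(O)cc2O)o1`

How high is the climb when the aryl radical carbon C3 bonds to the terminal alkene carbon C6 of its own allyl group? I read the drawing: `[CH2:6]=[CH:4]COc1[c:3]c(cc(Cc2ccccc2Cl)c1O)-c1cc(=O)c2c(cc(O)cc2O)o1>>O1C[CH:4][CH2:6][c:3]2c1c(O)c(Cc1ccccc1Cl)cc2-c1oc2c(c(cc(c2)O)O)c(c1)=O`. This is a six-membered ring closure by an aryl radical onto an allyl group.

C3 belongs to the benzene ring and carries the unpaired electron. One neighbour of C3 bears the ether oxygen of the allyl group. The other neighbour bears the fused bicyclic ring system. Next to the ether carbon sits a hydroxyl group, and beyond that the chlorobenzyl group. C6 is the terminal methylene carbon, and C4 is the inner alkene carbon.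

No bond breaks as drawn. C6-C3 forms. C6-C4 becomes a single bond. In the product the unpaired electron sits on C4, and the new ring holds the ether oxygen.

For the alkene I note C6-C4 of length 1.32 Å at the path's start. How close do C6 and C3 come at the transition state? What does C6-C4 look like there? The computation finds a C6-C3 distance of 2.33 Å in the transition state, beside C6-C4 measuring 1.34 Å at the saddle. I turn to the other side of the step and find C6-C3 at 1.51 Å at the path's product end, with C6-C4 of length 1.49 Å at the product end.

Now I need energies: barriers start from the minimum at the start of the path, in gas-phase free energy (low modes after Grimme, 1 atm and 298 K). The neural network potential OrbMol v2 provided the energies and geometries. How high is the climb, then? I arrive at a barrier that comes to 7.2 kcal/mol. And where does the step finish? I write down a reaction energy that comes to -34.7 kcal/mol between the two end minima. The path was followed from a single initial conformer. The potential was trained to match ωB97M-V with def2-TZVPD.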